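In `C[C:4](C)=[C:7]=O` two methyl groups sit on C4 and the oxygen sits on C7; in `C[Si](C)(C)[C:2]#[CH:8]` the trimethylsilyl group sits on C2 and a hydrogen sits on C8. The step as drawn is `C[C:4](C)=[C:7]=O.C[Si](C)(C)[C:2]#[CH:8]>>C[Si](C)(C)[C:2]1=[CH:8][C:4](C)(C)[C:7]1=O`. The step drawn here, read from left to right, is a [2+2] cycloaddition of a ketene with an alkyne to a cyclobutenone. Two bonds form, C4-C8 and C7-C2, and C4-C7 drops to a single bond and C2-C8 to a double bond in the same step. The product holds a four-membered ring with a ketone and one double bond, and the trimethylsilyl group stands on that double bond.

How high is the climb to this product? From the structures one would expect C7 to be the electrophilic site, and C8 should be the more nucleophilic end of the alkyne. The forecaster reasoned that an alkyne would be a poorer partner than an alkene. It argued that the pi system would be less polarizable and that the geometry would force more distortion. The silyl group should assist electronically, and the ketene should be reasonably reactive. The forecaster concluded that the barrier would exceed that of a typical ketene with an electron-rich alkene, but it judged the step to be within thermal reach. For the energy released, the forecaster reasoned that two pi bonds would be traded for two new sigma bonds. It thought that the four-membered ring would eat into the energy released, but it judged the conversion to an unsaturated ketone to be quite favourable.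

The level is ωB97M-V/def2-TZVP//B3LYP-D3(BJ)/def2-SVP in the gas phase and the energies are given in electronic energy, unless something else is named; a barrier is counted from the separated molecules. The calculation gives a 27.8 kcal/mol barrier in electronic energy above the separated molecules at ωB97M-V/def2-TZVP//B3LYP-D3(BJ)/def2-SVP in the gas phase. The blind forecast of 28.0 kcal/mol for the barrier in electronic energy above the separated molecules at ωB97M-V/def2-TZVP//B3LYP-D3(BJ)/def2-SVP in the gas phase came out 0.2 kcal/mol too high, which counts as a hit. With zero-point energy included, the saddle point shows a 28.1 kcal/mol barrier in electronic energy with zero-point energy above the separated molecules at ωB97M-V/def2-TZVP//B3LYP-D3(BJ)/def2-SVP in the gas phase. The enthalpy version of the same quantity is a 27.5 kcal/mol barrier in enthalpy above the separated molecules at ωB97M-V/def2-TZVP//B3LYP-D3(BJ)/def2-SVP in the gas phase. For free energy the computed value is a 40.0 kcal/mol barrier in free energy (harmonic, 1 atm) above the separated molecules at ωB97M-V/def2-TZVP//B3LYP-D3(BJ)/def2-SVP in the gas phase. Going from electronic energy to free energy (harmonic, 1 atm) at B3LYP-D3(BJ)/def2-SVP in the gas phase raises the barrier, counted from the separated molecules, by 12.2 kcal/mol. The treatment of the low modes comes next, with a 40.9 kcal/mol barrier in free energy (low modes after Grimme, 1 atm) above the separated molecules at ωB97M-V/def2-TZVP//B3LYP-D3(BJ)/def2-SVP in the gas phase. The standard state of a free energy names the reference concentration of each species, which for dissolved molecules is a fixed molarity in place of a fixed gas pressure. The harmonic treatment at the molar standard state yields a 38.1 kcal/mol barrier in free energy (harmonic, 1 M) above the separated molecules at ωB97M-V/def2-TZVP//B3LYP-D3(BJ)/def2-SVP in the gas phase. The low-mode treatment at the molar standard state yields a 39.0 kcal/mol barrier in free energy (low modes after Grimme, 1 M) above the separated molecules at ωB97M-V/def2-TZVP//B3LYP-D3(BJ)/def2-SVP in the gas phase.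

The step leads to a reaction energy in electronic energy between the minima at the two ends of the path at ωB97M-V/def2-TZVP//B3LYP-D3(BJ)/def2-SVP in the gas phase that comes to -33.1 kcal/mol. The same minima give a reaction energy in electronic energy between the minima at the two ends of the path at B3LYP-D3(BJ)/def2-SVP in the gas phase that comes to -33.9 kcal/mol. The separate molecules give a reaction energy in electronic energy between the separate, relaxed molecules of the two sides at ωB97M-V/def2-TZVP//B3LYP-D3(BJ)/def2-SVP in the gas phase that comes to -36.9 kcal/mol. The blind forecast of -35.0 kcal/mol for the reaction energy in electronic energy between the separate, relaxed molecules of the two sides at ωB97M-V/def2-TZVP//B3LYP-D3(BJ)/def2-SVP in the gas phase came out 1.9 kcal/mol too high, which counts as a hit.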